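`Cc1cc[c:5]([C:8]([N-:3][O:6][C:9](C)=O)=[O:1])cc1`

The reacting nitrogen N3 carries the formal negative charge and has two neighbours: the carbonyl carbon C8, which also bears O1 and the ring carbon C5, and the oxygen O6, which is bonded to the acetyl carbon C9. The ring carries a methyl group para to C5. The step as drawn is `Cc1cc[c:5]([C:8]([N-:3][O:6][C:9](C)=O)=[O:1])cc1>>C[C:9](=O)[O-:6].Cc1cc[c:5]([N:3]=[C:8]=[O:1])cc1`.

As drawn, from left to right, this step is a Lossen rearrangement of an O-acyl hydroxamate anion to an isocyanate and a carboxylate ion.

On the product side C5-N3 forms while C5-C8 and N3-O6 break, and C8-N3 rises to a double bond. As drawn, two bonds break and one forms, and the acetyl group leaves with O6 as a carboxylate ion.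

From the structures one would expect the ring to slide from C8 to N3 in one motion as the acetate departs. The forecaster reasoned that the ring could bridge both atoms at the saddle point and that it would ease the positive character building on nitrogen. Acetate should be a good leaving group, and its departure should cost little in a polar continuum. The forecaster argued that the anion would have to give up part of its delocalisation on the way. From this balance the forecaster inferred a value for the barrier. The forecaster pictured the loss of a weak nitrogen-oxygen bond and the gain of strong bonds in the isocyanate. The free acetate ion should carry the negative charge better than the nitrogen anion, and the step was expected to be clearly downhill.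

The question of height needs a convention: unless something else is named, an energy here is an electronic energy at ωB97M-V/def2-TZVP on geometries from B3LYP-D3(BJ)/ma-def2-SVP (with p functions on hydrogen) in a conductor-like polarizable continuum model of water, and a barrier is counted from the reactant at its lowest located minimum; the geometries were optimised in that medium too. On that footing the calculation arrives at a 29.7 kcal/mol barrier in electronic energy above the reactant at its lowest located minimum at ωB97M-V/def2-TZVP//B3LYP-D3(BJ)/ma-def2-SVP (with p functions on hydrogen) in a conductor-like polarizable continuum model of water. The blind forecast of 22.0 kcal/mol for the barrier in electronic energy above the reactant at its lowest located minimum at ωB97M-V/def2-TZVP//B3LYP-D3(BJ)/ma-def2-SVP (with p functions on hydrogen) in a conductor-like polarizable continuum model of water lies 7.7 kcal/mol under the calculated value.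

The same saddle point can be quoted in other kinds of energy. Adding zero-point energy brings a 26.8 kcal/mol barrier in electronic energy with zero-point energy above the reactant at its lowest located minimum at ωB97M-V/def2-TZVP//B3LYP-D3(BJ)/ma-def2-SVP (with p functions on hydrogen) in a conductor-like polarizable continuum model of water. The enthalpy scale has a 27.4 kcal/mol barrier in enthalpy above the reactant at its lowest located minimum at ωB97M-V/def2-TZVP//B3LYP-D3(BJ)/ma-def2-SVP (with p functions on hydrogen) in a conductor-like polarizable continuum model of water. Passing to free energy, the step shows a 25.6 kcal/mol barrier in free energy (harmonic, 1 atm) above the reactant at its lowest located minimum at ωB97M-V/def2-TZVP//B3LYP-D3(BJ)/ma-def2-SVP (with p functions on hydrogen) in a conductor-like polarizable continuum model of water. The treatment of the low modes brings a 25.9 kcal/mol barrier in free energy (low modes after Grimme, 1 atm) above the reactant at its lowest located minimum at ωB97M-V/def2-TZVP//B3LYP-D3(BJ)/ma-def2-SVP (with p functions on hydrogen) in a conductor-like polarizable continuum model of water. The standard state of a free energy for a dissolved species is the reference concentration at which each species is taken to be present. The second standard state comes with a 25.6 kcal/mol barrier in free energy (harmonic, 1 M) above the reactant at its lowest located minimum at ωB97M-V/def2-TZVP//B3LYP-D3(BJ)/ma-def2-SVP (with p functions on hydrogen) in a conductor-like polarizable continuum model of water and a 25.9 kcal/mol barrier in free energy (low modes after Grimme, 1 M) above the reactant at its lowest located minimum at ωB97M-V/def2-TZVP//B3LYP-D3(BJ)/ma-def2-SVP (with p functions on hydrogen) in a conductor-like polarizable continuum model of water.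

The electronic method and basis set can be varied as well. Keeping the structures of the saddle point and of the minima on both sides as B3LYP-D3(BJ)/ma-def2-SVP (with p functions on hydrogen) gave them, the barrier in electronic energy above the reactant at its lowest located minimum in a conductor-like polarizable continuum model of water is 25.5 kcal/mol at B3LYP-D3(BJ)/ma-def2-SVP (with p functions on hydrogen), 23.3 kcal/mol at B3LYP-D3(BJ)/def2-TZVP, 27.5 kcal/mol at PBE0-D3(BJ)/def2-TZVP, 28.4 kcal/mol at ωB97X-D/def2-TZVP and 29.7 kcal/mol at ωB97M-V/def2-TZVP.

The medium is the last variable on hand. Going from the gas phase to a conductor-like polarizable continuum model of dichloromethane at B3LYP-D3(BJ)/ma-def2-SVP (with p functions on hydrogen), both on the geometries optimised in a conductor-like polarizable continuum model of water, in electronic energy, lowers the barrier, counted from the reactant at its lowest located minimum, by 5.2 kcal/mol. In the same comparison, going from the gas phase to a conductor-like polarizable continuum model of acetonitrile at B3LYP-D3(BJ)/ma-def2-SVP (with p functions on hydrogen), both on the geometries optimised in a conductor-like polarizable continuum model of water, in electronic energy, lowers the barrier, counted from the reactant at its lowest located minimum, by 5.9 kcal/mol. For the medium of the geometry itself, going from the gas phase to a conductor-like polarizable continuum model of water at B3LYP-D3(BJ)/ma-def2-SVP (with p functions on hydrogen), both on the geometries optimised in a conductor-like polarizable continuum model of water, in electronic energy, lowers the barrier, counted from the reactant at its lowest located minimum, by 6.1 kcal/mol.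

There remains the place where the step leads. The path closes with a -30.3 kcal/mol reaction energy in electronic energy between the minima at the two ends of the path at ωB97M-V/def2-TZVP//B3LYP-D3(BJ)/ma-def2-SVP (with p functions on hydrogen) in a conductor-like polarizable continuum model of water. The step shows a -35.4 kcal/mol reaction energy in electronic energy between the minima at the two ends of the path at B3LYP-D3(BJ)/ma-def2-SVP (with p functions on hydrogen) in a conductor-like polarizable continuum model of water. It also carries a -26.0 kcal/mol reaction energy in electronic energy between the separate, relaxed molecules of the two sides at ωB97M-V/def2-TZVP//B3LYP-D3(BJ)/ma-def2-SVP (with p functions on hydrogen) in a conductor-like polarizable continuum model of water. The blind forecast of -20.0 kcal/mol for the reaction energy in electronic energy between the separate, relaxed molecules of the two sides at ωB97M-V/def2-TZVP//B3LYP-D3(BJ)/ma-def2-SVP (with p functions on hydrogen) in a conductor-like polarizable continuum model of water lies 6.0 kcal/mol over the calculated value.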